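`CC[C@@H]1[C@@H](C(=O)OC)[C@H:6]2[N:7]=[N:4][C@@H:9]1[CH:1]=[N:2]2>>CC[C@@H]1[C@@H](C(=O)OC)[CH:6]=[N:2][CH:1]=[CH:9]1.[N:4]#[N:7]`

`COC(=O)[C@@H]1[C@@H](C(C)C)[C@H:9]2[CH:1]=[N:2][C@@H:6]1[N:7]=[N:4]2>>COC(=O)[C@@H]1[C@@H](C(C)C)[CH:9]=[CH:1][N:2]=[CH:6]1.[N:4]#[N:7]`

One class holds both reactions shown: taken from left to right as drawn, either one is a retro-Diels-Alder loss of dinitrogen from the bridged adduct of an azine and an alkene or allene.

The ethyl member carries an ethyl group where the isopropyl member carries an isopropyl group, and that is the single change between the two drawings. On the left-hand side of each reaction stands one bridged bicycle. Its bridgehead carbons are C6 and C9, and three bridges of two atoms each join them: N7 and N4 with a double bond between them, C1 and N2 with a double bond between them, and two ring carbons, one bearing the methyl ester and the other bearing the ethyl or isopropyl group. On the right-hand side stand two molecules: a six-membered ring that holds one nitrogen, N2, and dinitrogen, made of N4 and N7.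

Two bonds are gone on the right, C9-N4 and N7-C6. N4-N7 is a triple bond there. C9-C1 rises to a double bond, and so does C6-N2. N2-C1 drops to a single bond.

On both sides, the ethyl or isopropyl group stands on the ring carbon bonded to C9. That places the group next to C9, an atom whose bonds change, while the carbon bearing it keeps all its bonds. The ester-bearing carbon lies between that carbon and C6.

Reactants and products keep the structures optimised at B3LYP-D3(BJ)/def2-SVP, where their harmonic frequencies are computed as well; one definition serves both members: right-hand side less left-hand side, taken between the separate, relaxed molecules of the two sides; only the kind of energy changes; level and medium stay B3LYP-D3(BJ)/def2-SVP and the gas phase; lower means further towards the negative; at 1.0 kcal/mol or less apart, two reaction energies are too close to call; in the free energies the temperature is 298.15 K and each molecule is an ideal gas at 1 atm; both reactions split one molecule into two; the entropy gained with the new free motion enters only the free energy, with a minus sign.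

The ethyl member's reaction energy in electronic energy amounts to -28.9 kcal/mol, the isopropyl member's to -29.5 kcal/mol; neither is named as the lower, since 0.6 kcal/mol is too close to call.

Taken in free energy, the reaction energy is -44.1 kcal/mol in the ethyl member's case and -45.2 kcal/mol in the isopropyl member's; the two differ by 1.1 kcal/mol, with the isopropyl member the lower.

Subtracting the ethyl member's reaction energy from the isopropyl member's gives the energy of a formal exchange: the isopropyl member's reaction forwards, the ethyl member's backwards.

The ethyl member's reaction energy shifts by -15.2 kcal/mol between electronic energy and free energy; the isopropyl member's shifts by -15.7 kcal/mol; the difference reads -0.6 kcal/mol in electronic energy and -1.1 kcal/mol in free energy and so changes by 0.5 kcal/mol.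

In this class, where 416 pairs of 385 reactions are counted, the median sizes are 15.3 kcal/mol for the shift of a reaction energy and 0.2 kcal/mol for the change of a difference; in eight pairs out of ten the change stays at 0.4 kcal/mol or less; 191 pairs can be ranked in electronic energy, and in free energy the ranking is unchanged in 174, reversed in none and lost, as too close, in 17; this pair was itself counted for the class.

In the case of one more pair from this class, the difference in electronic energy serves as the estimate in free energy, to within 0.4 kcal/mol eight times out of ten; the ranking is kept in 174 of 191 ranked pairs; single reaction energies are shifted at least twice as much, 15.3 kcal/mol against 0.2 kcal/mol in the median; whether the harmonic treatment is right in itself, these counts do not say.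

For this pair the rule is off by 0.5 kcal/mol, a miss outside the 0.4 kcal/mol that covers eight pairs in ten; in electronic energy no lower member can be named, while in free energy the isopropyl member lies lower.

How often such an estimate holds was counted on some computed cases of the class; for further cases it may hold less often.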